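`C[CH3:9].[H]/N=[C:7](/C)[O:1]O`

C7-C9 and O1-H9 have to be made, C9-H9 and C7-O1 have to be broken, in this step: `C[CH3:9].[H]/N=[C:7](/C)[O:1]O>>[H]/N=[C:7](/C)[CH2:9]C.O[OH:1]`. A carbon-carbon bond forms, a hydrogen-oxygen bond forms, a carbon-hydrogen bond breaks and a carbon-oxygen bond breaks: this step and the other members of its class, steps that start from two molecules, taken from a public data set and computed anew, share this pattern of bonds. Of a structure only the changing bonds, and which of them have an atom in common, decide on membership; 10 non-hydrogen atoms is the largest member's size.

Notes to self on who is who. The first molecule is ethane, `C[CH3:9]`: two methyl carbons joined by a single bond, with nothing but hydrogen on either of them. C9 is one of these carbons, and H9 is one of its three hydrogens. The partner, `[H]/N=[C:7](/C)[O:1]O`, is an open chain built around one central carbon, C7. Three groups sit on C7: a methyl group, a nitrogen joined by a double bond and carrying one hydrogen, and O1 joined by a single bond. O1 is the inner oxygen of a hydroperoxy group, and its other neighbour is a second oxygen that ends in a hydrogen. Neither molecule carries a formal charge, and neither contains a ring as drawn. At the saddle point the reacting atoms C7, C9, O1 and H9 form a ring of four atoms. New in the products: `[H]/N=[C:7](/C)[CH2:9]C` has C9 on C7 as the attached carbon of an ethyl group, with two hydrogens left on C9, and `O[OH:1]`, hydrogen peroxide, has the former H9 on O1.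

Measured from the separated molecules, the two barriers share one level, B3LYP-D3(BJ)/def2-SVP, which also gave geometries and harmonic frequencies; each gas counts as ideal, 1 atm, 298.15 K; in this class two molecules meet at the saddle point. A free energy of activation holds more than the electronic barrier: the changes in zero-point energy and thermal enthalpy, and the entropy change times minus the temperature. In free energy the barrier of this step reads 83.0 kcal/mol, in electronic energy 76.0 kcal/mol: they differ by the correction, +7.0 kcal/mol. The entropy term alone comes to +10.6 kcal/mol: at the saddle point two molecules move as one unit, and free motion has turned into vibration. Counted over 71 of the class's steps, the correction has a median of +8.2 kcal/mol; the middle four fifths reach from +6.4 kcal/mol to +9.4 kcal/mol; the step told here lies inside that range. The rule to carry over: electronic barrier plus 8.2 kcal/mol gives the barrier in free energy, within 1.8 kcal/mol for at least four in five counted steps. This step's own sum, 84.2 kcal/mol, misses the computed 83.0 kcal/mol by 1.2 kcal/mol: inside the margin.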